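In the step `CCC[C:3]#[N+:7][N-:2]/[CH:4]=[N:9]/C>>CCC[c:3]1[n:7][n:2][cH:4][n:9]1C`, a propyl group sits on C3 and a methyl group sits on N9, and these are the two atoms that the new bond joins. C3 is triple-bonded to N7, which carries a formal positive charge. Next along the chain stands N2 with a formal negative charge, then C4, which carries one hydrogen and a double bond to N9.

The one bond drawn as forming is C3-N9, and it closes a five-membered ring of C3, N7, N2, C4 and N9. All five ring atoms are drawn aromatic, the formal charges are gone, and the propyl group, the methyl group and the hydrogen stay on their atoms.

The step drawn here, read from left to right, is a ring closure of an N-imidoyl nitrile imine to a 4H-1,2,4-triazole.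

The saddle point and the minima on both sides were optimised at B3LYP-D3(BJ)/def2-SVP, and every other level here is a single point on those structures. How high is the barrier at the level of the optimisation itself, and what do the other levels give for this same saddle point? How far does each stand from the first value?

The setting, unless another is named: electronic energy, B3LYP-D3(BJ)/def2-SVP, the gas phase, with a barrier measured from the minimum at the reactant end of the path. For the closure of C3-N9, the calculation arrives at a 7.2 kcal/mol barrier at B3LYP-D3(BJ)/def2-SVP in the gas phase, in electronic energy, above the minimum at the reactant end of the path.

Now the single points. The opening one comes out at a 7.5 kcal/mol barrier at M06-2X/def2-TZVP//B3LYP-D3(BJ)/def2-SVP in the gas phase, in electronic energy, above the minimum at the reactant end of the path. The next, which shares its basis set, gives a 6.4 kcal/mol barrier at PBE0-D3(BJ)/def2-TZVP//B3LYP-D3(BJ)/def2-SVP in the gas phase, in electronic energy, above the minimum at the reactant end of the path. The third has the basis set of the optimisation and gives a 7.0 kcal/mol barrier at ωB97X-D/def2-SVP//B3LYP-D3(BJ)/def2-SVP in the gas phase, in electronic energy, above the minimum at the reactant end of the path.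

How far apart do the two ends of the path lie, the open chain `CCCC#[N+][N-]/C=N/C` and the ring `CCCc1nncn1C`? At the level of the optimisation, the ring stands at a -51.6 kcal/mol reaction energy at B3LYP-D3(BJ)/def2-SVP in the gas phase, in electronic energy, between the minima at the two ends of the path. In the same sequence of single points, the opening one has a -56.4 kcal/mol reaction energy at M06-2X/def2-TZVP//B3LYP-D3(BJ)/def2-SVP in the gas phase, in electronic energy, between the minima at the two ends of the path. The next brings a -57.0 kcal/mol reaction energy at PBE0-D3(BJ)/def2-TZVP//B3LYP-D3(BJ)/def2-SVP in the gas phase, in electronic energy, between the minima at the two ends of the path. The third brings a -59.2 kcal/mol reaction energy at ωB97X-D/def2-SVP//B3LYP-D3(BJ)/def2-SVP in the gas phase, in electronic energy, between the minima at the two ends of the path.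

Back at the saddle point, how far does each single point stand from the level of the optimisation? For the opening one, in electronic energy in the gas phase, the change from B3LYP-D3(BJ)/def2-SVP to M06-2X/def2-TZVP//B3LYP-D3(BJ)/def2-SVP moves the barrier, counted from the minimum at the reactant end of the path, by 0.3 kcal/mol: the two values count as about the same. For the next, in electronic energy in the gas phase, the change from B3LYP-D3(BJ)/def2-SVP to PBE0-D3(BJ)/def2-TZVP//B3LYP-D3(BJ)/def2-SVP moves the barrier, counted from the minimum at the reactant end of the path, by 0.8 kcal/mol: the two values count as about the same. For the third, in electronic energy in the gas phase, the change from B3LYP-D3(BJ)/def2-SVP to ωB97X-D/def2-SVP//B3LYP-D3(BJ)/def2-SVP moves the barrier, counted from the minimum at the reactant end of the path, by 0.2 kcal/mol: the two values count as about the same.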